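The bonds that have to be made and broken can be read off the reaction as drawn: `Clc1ccc([C@@H:6]2[CH:8]=[CH:5][CH2:4][N:9]=[N:3]2)cc1>>Clc1ccc(/[CH:6]=[CH:8]\[CH:5]=[CH2:4])cc1.[N:9]#[N:3]`. As drawn, from left to right, this step is a retro-Diels-Alder loss of dinitrogen from a 3,6-dihydropyridazine to a diene. The left side holds one molecule, a six-membered ring of four carbons and two adjacent nitrogens, with a para-chlorophenyl group on one ring carbon. The right side holds two molecules: an open-chain diene with that aryl group at one end, and dinitrogen. Two bonds break, C6-N3 and C4-N9, and these are the two ring bonds from nitrogen to carbon. No bond forms between atoms that are apart on the left. C6-C8 rises to a double bond, and C5-C4 rises to a double bond. C8-C5 drops to a single bond. N9-N3 rises to a triple bond. In the reactant, C6 bears the chlorophenyl ring and one hydrogen and is drawn with a defined configuration; C4 is a methylene carbon with two hydrogens; C8 and C5 carry one hydrogen each; N3 and N9 carry no substituent. In the diene, C4 is the methylene end and C6 the aryl-bearing end. The C6-C8 double bond is drawn cis, with the aryl ring and C5 on the same side of it, and C6 is no stereocentre there. A reaction energy is the difference between the separate, relaxed molecules of the two sides; the two levels differ in how the energy is computed, not in the structures: the geometries are those of B3LYP-D3(BJ)/def2-SVP; the energies are electronic, in the gas phase. At B3LYP-D3(BJ)/def2-SVP this step's reaction energy is -35.0 kcal/mol; at B3LYP-D3(BJ)/def2-TZVP it is -41.3 kcal/mol; that is a shift of -6.3 kcal/mol. In this class, with 345 steps counted, the shift has its median at -6.1 kcal/mol; -6.6 kcal/mol to -5.5 kcal/mol holds eight of ten; this step, one of those counted, lies inside that span. On a further step of the class, the class's rule gives that step's reaction energy at B3LYP-D3(BJ)/def2-TZVP as the one at B3LYP-D3(BJ)/def2-SVP less 6.1 kcal/mol, usually to within 0.6 kcal/mol (how far that span reaches from its median); what the margin covers is the shift's spread among the counted steps, not the error of either level. On this step: -35.0 kcal/mol less 6.1 kcal/mol gives -41.1 kcal/mol; at B3LYP-D3(BJ)/def2-TZVP the calculation gives -41.3 kcal/mol, a gap of 0.2 kcal/mol, inside the margin.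

How often such an estimate holds was counted on some computed cases of the class; for further cases it may hold less often.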